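The question is which bonds have to be made and broken in `COC(=O)[C:5]([C:1](C(F)F)=[CH2:4])=[N+:7]=[N-:2]>>COC(=O)[C:5]1=[C:1](C(F)F)[CH2:4][N:2]=[N:7]1`, and what each reacting atom carries. The step drawn here, read from left to right, is a 1,5-electrocyclisation of a vinyldiazo compound to a 3H-pyrazole.

The bond C4-N2 has to be made, between two atoms that are unbonded in the reactant. C4-C1 drops to a single bond and C1-C5 rises to a double bond. No bond breaks as drawn. The reactant is an open chain. C5 carries the methyl ester group and the diazo group, whose inner nitrogen N7 bears the formal positive charge and whose terminal nitrogen N2 bears the formal negative charge. C5 is also bonded to C1, the inner carbon of the vinyl unit, which bears the difluoromethyl group; C4 is the methylene end of that unit. The product is a five-membered ring of C5, C1, C4, N2 and N7, free of formal charges, in which C4 is a ring methylene bonded to N2 and N7 is singly bonded to C5.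

B3LYP-D3(BJ)/def2-SVP, gas phase, for energies, geometries and harmonic frequencies alike; in this class one molecule passes through the saddle point, and both barriers count from the reactant at its lowest located minimum. To the electronic barrier is added the change in zero-point energy, the energy that a molecule's vibrations keep even at absolute zero. This step's barrier is 30.2 kcal/mol in electronic energy and 29.2 kcal/mol with zero-point energy: a correction of -1.0 kcal/mol. Among 74 steps of this class the correction runs from -1.2 kcal/mol to -0.8 kcal/mol in four cases of five, with -1.0 kcal/mol as its median; the step told here lies inside that range. For a further step of the class: its electronic barrier less 1.0 kcal/mol, margin 0.2 kcal/mol: enough in at least four of five counted steps. Here: 30.2 kcal/mol less 1.0 kcal/mol leaves 29.2 kcal/mol, against 29.2 kcal/mol computed: 0.0 kcal/mol apart, inside the margin.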